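How far does the computed barrier of this step differ from one level of theory to the next?

In the azide `N#CC[N:6]=[N+:2]=[N-:7]`, N6 carries a methylene group that bears a cyano group, N2 is the central nitrogen with the formal positive charge, and N7 is the terminal nitrogen with the formal negative charge. In the alkyne `Brc1ccc(C[C:1]#[CH:5])cc1`, C5 is the terminal carbon and holds a hydrogen, while C1 carries a methylene group joined to a para-bromophenyl ring. The product is `N#CC[n:6]1[n:2][n:7][cH:5][c:1]1Cc1ccc(Br)cc1`. Two bonds form, N6-C1 and N7-C5. Reading round the new ring of the product gives N6, N2, N7, C5, C1 and back to N6. The group from the azide and the group from the alkyne therefore stand on neighbouring ring atoms, N6 and C1, and the hydrogen stays on C5.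

The step drawn here, read from left to right, is a 1,3-dipolar cycloaddition of an azide to an alkyne.

The saddle point and the minima on both sides were optimised at B3LYP-D3(BJ)/def2-SVP, and every other level in this answer is a single point on those structures. Three questions are open. What does going to each other level do to the barrier of this one saddle point? How high is the barrier at each level? And what reaction energy stands at each level?

Throughout this answer, the setting, unless another is named: electronic energy, B3LYP-D3(BJ)/def2-SVP, the gas phase, with a barrier measured from the separated molecules. The levels are taken one functional after another, and for each functional one basis set after the other.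

First, in electronic energy in the gas phase, the change from B3LYP-D3(BJ)/def2-SVP to B3LYP/def2-SVP//B3LYP-D3(BJ)/def2-SVP raises the barrier, counted from the separated molecules, by 9.8 kcal/mol. Next comes a change of functional at the same basis set: in electronic energy in the gas phase, the change from B3LYP-D3(BJ)/def2-SVP to PBE0-D3(BJ)/def2-SVP//B3LYP-D3(BJ)/def2-SVP moves the barrier, counted from the separated molecules, by 0.2 kcal/mol: the two values count as about the same. With that name and the other basis set, in electronic energy in the gas phase, the change from B3LYP-D3(BJ)/def2-SVP to PBE0-D3(BJ)/def2-TZVP//B3LYP-D3(BJ)/def2-SVP raises the barrier, counted from the separated molecules, by 3.9 kcal/mol. The remaining functional comes in the same way. At its first basis set, in electronic energy in the gas phase, the change from B3LYP-D3(BJ)/def2-SVP to ωB97X-D/def2-SVP//B3LYP-D3(BJ)/def2-SVP raises the barrier, counted from the separated molecules, by 4.4 kcal/mol. At its second, in electronic energy in the gas phase, the change from B3LYP-D3(BJ)/def2-SVP to ωB97X-D/def2-TZVP//B3LYP-D3(BJ)/def2-SVP raises the barrier, counted from the separated molecules, by 8.9 kcal/mol.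

The barriers themselves come next, in the same order of levels. Level after level on the same structures (the saddle point and the minima on both sides, from B3LYP-D3(BJ)/def2-SVP), the barrier in electronic energy above the separated molecules in the gas phase reads 9.0 kcal/mol at B3LYP-D3(BJ)/def2-SVP, 18.8 kcal/mol at B3LYP/def2-SVP, 9.2 kcal/mol at PBE0-D3(BJ)/def2-SVP, 12.9 kcal/mol at PBE0-D3(BJ)/def2-TZVP, 13.4 kcal/mol at ωB97X-D/def2-SVP and 17.9 kcal/mol at ωB97X-D/def2-TZVP.

The last question concerns the two ends of the path, the azide and the alkyne on one side and the ring on the other. The starting point is a -78.4 kcal/mol reaction energy between the separate, relaxed molecules of the two sides, in electronic energy at B3LYP-D3(BJ)/def2-SVP in the gas phase. In the same order as before, the first of the other levels gives a -69.1 kcal/mol reaction energy between the separate, relaxed molecules of the two sides, in electronic energy at B3LYP/def2-SVP//B3LYP-D3(BJ)/def2-SVP in the gas phase. After it comes a -87.5 kcal/mol reaction energy between the separate, relaxed molecules of the two sides, in electronic energy at PBE0-D3(BJ)/def2-SVP//B3LYP-D3(BJ)/def2-SVP in the gas phase. The other basis set on that name brings a -80.4 kcal/mol reaction energy between the separate, relaxed molecules of the two sides, in electronic energy at PBE0-D3(BJ)/def2-TZVP//B3LYP-D3(BJ)/def2-SVP in the gas phase. Then stands a -85.0 kcal/mol reaction energy between the separate, relaxed molecules of the two sides, in electronic energy at ωB97X-D/def2-SVP//B3LYP-D3(BJ)/def2-SVP in the gas phase. Last comes a -76.4 kcal/mol reaction energy between the separate, relaxed molecules of the two sides, in electronic energy at ωB97X-D/def2-TZVP//B3LYP-D3(BJ)/def2-SVP in the gas phase.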